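`O(c1ccc(cc1)/C(c1cnccc1)=C/C[N:2](C)C)C.C[CH2:4][Br:8]`

The bonds at stake are N2-C4 and C4-Br8, in this reaction: `O(c1ccc(cc1)/C(c1cnccc1)=C/C[N:2](C)C)C.C[CH2:4][Br:8]>>c1cc(ccc1/C(c1cccnc1)=C/C[N+:2](C)([CH2:4]C)C)OC.[Br-:8]`. N2-C4 forms and C4-Br8 breaks. In the substrate, N2 is a neutral nitrogen carrying two methyl groups and one methylene; C4 is the methylene carbon of the bromoethane, with Br8 attached. In the product, N2 bears four carbons and a positive formal charge, and Br8 stands alone as bromide. In kind, the step is a halide displacement at carbon by a tertiary amine. Before planning around this step, I have three plain questions. How high does the barrier lie? Which kind of energy should I quote for it? From what is it counted?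

For the first figure, barriers start from the isolated molecules, in gas-phase electronic energy, unless said otherwise. The neural network potential OrbMol v2 produced both energies and geometries. On that footing the step has a barrier of 18.4 kcal/mol, in electronic energy, above the separate molecules. The path started from one initial conformer.

The barrier counted from the separate molecules grows by 14.6 kcal/mol when free energy (low modes treated after Grimme, 298 K, 1 atm) takes the place of electronic energy. In that treatment each vibration's entropy lies between that of a harmonic oscillator and that of a free rotor, the softer the vibration the closer to the rotor, while zero-point energy and enthalpy stay harmonic. On the free-energy scale this step has a barrier of 33.0 kcal/mol, in free energy, above the isolated molecules.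

Now the question of the zero: does the count begin with the substrate and the bromoethane apart, or with the two molecules held together? In electronic energy, the second choice gives the saddle point a barrier of 25.7 kcal/mol, in electronic energy, above the two partners' complex. From the partners' complex the electronic barrier is 7.3 kcal/mol higher than from the separated molecules. In free energy, the same choice gives the saddle point a barrier of 27.3 kcal/mol, in free energy, above the complex of both partners. The potential aims to copy ωB97M-V/def2-TZVPD.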